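One group changes between these two reactions: where one aldehyde carries a 2-furyl group, the other carries a methoxymethyl group. You can read the 2-furyl reaction off this line: `C1CC12[CH:2]=[CH:9][CH:1]=[CH:5]2.c1coc(C[CH:4]=[O:7])c1>>c1coc(C[C@H:4]2[C@H:2]3C4(CC4)[C@H:5]([CH:1]=[CH:9]3)[O:7]2)c1`. The other aldehyde, with the same labels, is `COCC[CH:4]=[O:7]`, and the diene `C1CC12[CH:2]=[CH:9][CH:1]=[CH:5]2` stays as it is in both.

Now read the drawing with me. The diene is a five-membered ring with C2 and C5 at its ends, and its saturated carbon, which also belongs to a three-membered ring, links those two atoms. The aldehyde brings C4 and O7. Two bonds form, C2-C4 and C5-O7, and a new six-membered ring closes through C2, C9, C1, C5, O7 and C4. C4-O7 drops to a single bond. C2-C9 and C1-C5 drop to single bonds, and C9-C1 rises to a double bond.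

Where is the change, then? You find the group on the methylene carbon joined to C4. That methylene forms no bond and breaks none. The group stands one atom off the reacting atoms.

What does this do to the barrier? Does it reach the two new bonds? And where does each reaction end?

For the energies, the level is ωB97M-V/def2-TZVP//B3LYP-D3(BJ)/def2-SVP in the gas phase, the energies are given in electronic energy and a barrier is counted from the separated molecules, unless something else is named. Now the barrier: from the methoxymethyl member to the 2-furyl member the barrier in electronic energy above the separated molecules at ωB97M-V/def2-TZVP//B3LYP-D3(BJ)/def2-SVP in the gas phase goes down by 4.3 kcal/mol, from 26.3 kcal/mol to 22.0 kcal/mol.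

Then you turn to the transition states. In the 2-furyl member the reacting atoms form a ring of six atoms and the shape is exo; in the methoxymethyl member the reacting atoms form a ring of six atoms and the shape is exo. For the bonds, bond orders are Wiberg bond orders in the IAO basis and charges are IAO charges, at B3LYP-D3(BJ)/def2-SVP.

The new bond at C4 is C2-C4, and the one to take with it is C5-O7. Which of the two has come further in the methoxymethyl member? C2-C4 is further along than C5-O7 at the transition state of the methoxymethyl member. And in the 2-furyl member? Here, at the transition state of the 2-furyl member, C2-C4 is further along than C5-O7. Where on the path do these saddle points stand? In the calculation, the transition state is central in both members.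

Now set the members side by side, and the two members are about the same in the C2-C4 distance, the C5-O7 distance, the charge on C2, the charge on C5, the charge on C4 and the charge on O7, all at the transition state.

Where does each reaction end? The reaction energy in electronic energy between the separate, relaxed molecules of the two sides at ωB97M-V/def2-TZVP//B3LYP-D3(BJ)/def2-SVP in the gas phase for the methoxymethyl member, -7.5 kcal/mol, is higher than that for the 2-furyl member, -9.7 kcal/mol.

How far does the effect on the barrier hang on the level? The barrier in electronic energy above the separated molecules at B3LYP-D3(BJ)/def2-SVP in the gas phase for the 2-furyl member, 18.7 kcal/mol, is lower than that for the methoxymethyl member, 23.2 kcal/mol.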